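Let us put the step on the board and read it slowly: `C[Si](C)(C)O[C:1]1=[C:9](C(F)(F)F)[O:7][C:6](=[O:5])[C:3]1=[O:8]>>C[Si](C)(C)O[C:1]([C:9](C(F)(F)F)=[O:7])=[C:3]=[O:8].[C-:6]#[O+:5]`. The step drawn here, read from left to right, is a loss of carbon monoxide from a furan-2,3-dione to an alpha-oxoketene.

The forecaster reasoned that C6 should depart with O5 in one concerted but asynchronous motion. We can follow that thought on the drawing. The ring has five atoms: C1, C9, O7, C6 and C3. C6 is bonded to O7 and to C3 and carries O5 as its carbonyl oxygen, while C3 carries O8. C1 bears the trimethylsilyloxy group and C9 bears the trifluoromethyl group. When O7-C6 and C6-C3 break, C6 and O5 leave as `[C-]#[O+]`. The open chain `C[Si](C)(C)O[C:1](=[C:3]=[O:8])[C:9](=[O:7])C(F)(F)F` remains, with C3 as the ketene carbon, doubly bonded to C1 and to O8, with C1-C9 changed from a double to a single bond, and with O7 as a carbonyl oxygen on C9.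

The forecaster argued that the silyloxy group on C1 should stabilise the ketene developing at C3 (a mistaken premise, since such oxygen donors generally destabilise a ketene) and make C6-C3 willing to let go. It reasoned that the trifluoromethyl group should make the O7-C9 fragment ready to become a neutral carbonyl. To the forecaster, the adjacent carbonyls and the loss of a small stable molecule would drive the reaction, and it guessed a barrier on that ground.

For the transition state, the forecaster expected C6-C3 to be the more advanced of the two breaking bonds, since the ketene should form there and, on its mistaken premise about the silyloxy group, the donor should push that way. It guessed a length for each bond, with O7-C6 expected to lag. The forecaster reasoned that a strongly exergonic loss of a gas molecule should keep the transition state from being late. It pictured both bonds partly broken and the ring still intact in shape, and it judged the transition state to be central.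

Now we turn to the calculation, and one convention goes on the board: the level is ωB97M-V/def2-TZVP//B3LYP-D3(BJ)/def2-SVP in the gas phase and the energies are given in free energy (harmonic, 1 M), unless something else is named; a barrier is counted from the reactant at its lowest located minimum. How high does the transition state stand above `C[Si](C)(C)OC1=C(C(F)(F)F)OC(=O)C1=O`? The calculation gives a barrier in free energy (harmonic, 1 M) above the reactant at its lowest located minimum at ωB97M-V/def2-TZVP//B3LYP-D3(BJ)/def2-SVP in the gas phase that comes to 28.2 kcal/mol. The blind forecast of 30.0 kcal/mol for the barrier in free energy (harmonic, 1 M) above the reactant at its lowest located minimum at ωB97M-V/def2-TZVP//B3LYP-D3(BJ)/def2-SVP in the gas phase lies 1.8 kcal/mol over the calculated value and counts as a hit. The other end of the path holds `C[Si](C)(C)OC(=C=O)C(=O)C(F)(F)F` and `[C-]#[O+]`, with a reaction energy in free energy (harmonic, 1 M) between the separate, relaxed molecules of the two sides at ωB97M-V/def2-TZVP//B3LYP-D3(BJ)/def2-SVP in the gas phase that comes to 7.1 kcal/mol. At this level the step is endergonic, so the forecaster's guess of a strongly exergonic loss does not hold.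

Next we measure the two ring bonds at C6. In the optimised structures the path starts with O7-C6 at 1.38 Å at the reactant end of the path and arrives at O7-C6 at 2.22 Å at the transition state. The forecast of 1.82 Å for O7-C6 is 0.40 Å shorter than the calculated value. On the other side of C6 we read C6-C3 at 1.55 Å at the reactant end of the path and C6-C3 at 2.10 Å at the transition state. The forecast of 2.05 Å for C6-C3 is 0.05 Å shorter than the calculated value and counts as a hit.

Now the electrons and the bond orders, where the charges are IAO charges and the bond orders are of Wiberg's kind, in the IAO basis, at B3LYP-D3(BJ)/def2-SVP. The departing carbon C6 has 0.48 e on C6 at the reactant end of the path and 0.28 e on C6 at the transition state. The ring oxygen O7 has -0.30 e on O7 at the reactant end of the path and -0.39 e on O7 at the transition state. Its neighbour across the leaving carbon, C3, has 0.27 e on C3 at the reactant end of the path and 0.39 e on C3 at the transition state.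

The bonds of the remaining chain come next on the board. The transition state has O7-C9 with a bond order of 1.64, C3-C1 with a bond order of 1.38 and C1-C9 with a bond order of 1.18. The two carbonyl bonds outside the ring carry C6-O5 with a bond order of 2.45 and C3-O8 with a bond order of 1.96.

We come now to the two bonds that break. The bond order of O7-C6 at the transition state, 0.16, is smaller than that of C6-C3, 0.33. At the transition state, O7-C6 is further along than C6-C3, and along the path O7-C6 changes before C6-C3. The path runs in two stages through a single transition state, with no minimum between them.

How far has each of the two come at the saddle point? O7-C6 has made 85% of its change in bond order at the transition state, and C6-C3 has made 62% of its change in bond order. The blind forecast that C6-C3 would be the more advanced bond does not hold. The two breaking bonds have made 73% of their change in bond order on average. Beside these we write a synchronicity of 0.85 at the transition state. The blind forecast that the transition state would be central does not hold: this is a late transition state.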